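On seeing the two structures, the forecaster thought of a ring expansion. The starting material is `C[C@H:7]1[C@@H:9]([C:6]#[N:8])[N:4]1C`, an aziridine whose ring is made of N4, C9 and C7. C9 carries the cyano group, written C6 and N8, C7 carries a methyl group, and N4 carries a methyl group as well. The product is `C[C@H:7]1[N:8]=[C:6]=[CH:9][N:4]1C`, a five-membered ring in which N4, C9, C6, N8 and C7 all take part. To get from one to the other, C7-C9 breaks and C7-N8 forms. C7 keeps its link to N4 throughout, so it swings from one end of the cyano-bearing fragment to the other.

The forecaster pictured the ring bond between the two carbons coming apart with positive character on C7 and negative character on C9. It reasoned that N4 and the methyl group on C7 would steady the positive end. It reasoned too that the cyano group would take up the negative end, and that its nitrogen would then close onto C7. The forecaster judged that these helpers should make the cleavage easier than in a bare aziridine. Against that, the forecaster argued that the product would be an awkward thing, a small ring made to hold a cumulated unit that would sooner be straight. It expected such a product to lie high in energy. The forecaster concluded that the step would have to pay for opening the ring and could get back only a small return from the new bond, so that the barrier should be high. It inferred by the same logic that the saddle point should look like the product. The old bond was expected to be stretched a long way, and the new one was expected to be partly made but still longer than a normal single bond.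

Now to the optimised structures, starting with the geometry. The reacting atoms C7, C9, C6 and N8 form a ring of four atoms at the saddle point, and the vibrational analysis shows a single imaginary frequency of 377i cm-1. The new bond is the natural place to begin. In the optimised saddle point one finds C7-N8 measuring 1.91 Å at the transition state, and the finished ring has C7-N8 measuring 1.43 Å at the product end of the path. The blind forecast of 2.05 Å for C7-N8 at the transition state is 0.14 Å longer than the calculated value and counts as a hit. Next comes the bond being given up. The aziridine starts with C7-C9 measuring 1.51 Å at the reactant end of the path, and the stretch on the way over leaves C7-C9 measuring 1.97 Å at the transition state. On this second distance, the forecast of 2.25 Å for C7-C9 is 0.28 Å longer than the calculated value.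

What does the crossing cost? A word on conventions is needed here: the level is M06-2X/def2-TZVP//B3LYP-D3(BJ)/def2-SVP in the gas phase and the energies are given in electronic energy, unless something else is named; a barrier is counted from the minimum at the reactant end of the path. The price of the product comes out as a 48.7 kcal/mol reaction energy in electronic energy between the minima at the two ends of the path at M06-2X/def2-TZVP//B3LYP-D3(BJ)/def2-SVP in the gas phase. For the climb itself three methods were tried on the same geometries, and the barrier in electronic energy above the minimum at the reactant end of the path in the gas phase, always with the saddle point and the minima on both sides as optimised at B3LYP-D3(BJ)/def2-SVP, comes to 97.9 kcal/mol at B3LYP-D3(BJ)/def2-SVP, 97.3 kcal/mol at ωB97M-V/def2-TZVP and 98.7 kcal/mol at M06-2X/def2-TZVP. As to the height, the blind forecast of 48.0 kcal/mol for the barrier in electronic energy above the minimum at the reactant end of the path at M06-2X/def2-TZVP//B3LYP-D3(BJ)/def2-SVP in the gas phase lies 50.7 kcal/mol under the calculated value.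

That leaves the question of where on the path the saddle point sits, and distances alone are a rough guide to it. Bond orders serve here, and the charges are IAO charges and the bond orders are of Wiberg's kind, in the IAO basis, at B3LYP-D3(BJ)/def2-SVP. The calculation assigns a bond order of 0.46 for C7-N8 at the transition state and a bond order of 0.27 for C7-C9. Set against the two ends of the path, C7-N8 has made 41% of its change in bond order, while C7-C9 has made 72% of its change in bond order. Pooling the two, the two forming and breaking bonds have made 56% of their change in bond order on average. Regarding the place of the saddle point, the blind forecast that the transition state would be late does not hold: this is a central transition state.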